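How high is the barrier when this tetrazole gives up dinitrogen, in the step `C[n:5]1[n:2][n:4][c:9](-c2ccccc2C=O)[n:8]1>>C[N-:5][N+:8]#[C:9]c1ccccc1C=O.[N:2]#[N:4]`?

Start with the bonds. C9-N4 breaks and N5-N2 breaks, and no new bond forms anywhere in this step. C9-N8 and N2-N4 stay in place and gain bond order instead.

Now walk round the ring as drawn, so that you can see where those two cuts fall. It has five atoms: N5, which bears the methyl group, then N2, N4, the carbon C9, and N8, which is bonded back to N5. Four of the five are nitrogen and one is carbon. N2 and N4 are neighbours, and each has one other ring bond: N2 to N5, and N4 to C9. Those are exactly the two bonds that break. Cut both and the ring is gone: N2 and N4 leave as a single molecule, drawn with a triple bond between them, and that molecule is dinitrogen.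

What remains is an open chain of three atoms, N5, N8 and C9, with the methyl group on N5 at one end and the aryl ring on C9 at the other. Look at C9: in the reactant it is joined to N4, N8 and the aryl ring, and in the product it keeps N8 and the aryl ring. N5 likewise keeps N8 and the methyl group. In the product C9-N8 is drawn as a triple bond, N8 carries a formal positive charge and N5 a formal negative charge, so the chain is neutral overall: a nitrile imine.

The aldehyde group sits on the ring carbon next to the one that bears C9, and it appears unchanged on both sides of the arrow. None of its bonds is among those that change. One molecule goes in, two come out, and everything happens within the tetrazole ring.

To put a height on the saddle point of this path, we turn to the calculation.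

Each number in a solvent rests on single points at the gas-phase geometries, in electronic energy at B3LYP-D3(BJ)/def2-SVP, and is set against the gas phase; the barrier is counted from the minimum at the reactant end of the path; up to 0.5 kcal/mol counts as about the same.

The calculation gives this loss of dinitrogen a barrier of 40.6 kcal/mol in the gas phase.

For acetonitrile, the conductor-like model raises the barrier by 4.2 kcal/mol; SMD raises it by 4.9 kcal/mol.

For toluene, the conductor-like model raises the barrier by 2.4 kcal/mol; SMD raises it by 2.5 kcal/mol.

Of the two solvents in the conductor-like model, acetonitrile gives the higher barrier, by 1.8 kcal/mol.

Charges are IAO charges.

The labelled atoms are the ring atoms as drawn, N5, N2, N4, C9 and N8, and at them C9-N4 and N5-N2 break, and C9-N8 and N2-N4 gain bond order.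

At the transition state the labelled atoms bear 0.49 e less charge, signs aside, than at the reactant end of the path.

Of every 100 steps computed alike whose labelled atoms bear over 0.10 e less charge, signs aside, at the transition state, acetonitrile in the conductor-like model lowers the barrier in 31, leaves it about the same in 35 and raises it in 34: this step is one of the 34 with the higher barrier; in SMD acetonitrile raises this step's barrier.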